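`[cH:6]1ccc[c:3]([c:4]1-[n:1]1[c:7]([CH3:8])c(C(=O)Nc2ncc3c(cccc3)c2)c[n:5]1)[CH2:9]C`

Three ring systems make up this molecule: a benzene ring, a five-membered pyrazole ring with two adjacent nitrogens, and a fused isoquinoline. A single bond from C4 of the benzene to N1 of the pyrazole joins the first two, and an amide links the pyrazole to the isoquinoline: `[cH:6]1ccc[c:3]([c:4]1-[n:1]1[c:7]([CH3:8])c(C(=O)Nc2ncc3c(cccc3)c2)c[n:5]1)[CH2:9]C`. The amide carbonyl sits on the pyrazole carbon next to C7, and the amide nitrogen sits on the isoquinoline carbon next to the ring nitrogen. The neural network potential OrbMol v2 produced both energies and geometries. Of the single bonds between the rings, the one followed in this note is N1-C4. The motion is a turn around the bond linking two aromatic rings, through the plane. Around N1-C4, C7 bears a methyl group, N5 is bare, C3 bears a methylene carbon and C6 bears a hydrogen. The methylene carbon belongs to an ethyl group and holds H9, the methyl carbon holds H8, and H6 sits on C6. Each ring therefore has two flanks, and these have to get past each other during the turn. Three things stay open on paper. How far out of line do the rings sit at either end of the turn? Which flank meets which on the way through, and how tight does each meeting get? Does the joint itself give way, and what does the crossing cost? The twist of one ring against the other moves from about 65° through 3° at the transition state to about 80°. In the flat form C7 lines up with C6, and N5 with C3. The torsion angle C7-N1-C4-C3 is 176° at the saddle point. Where C7 passes C6, H8···H6 closes to 1.96 Å at the saddle. Where N5 passes C3, N5···H9 closes to 2.27 Å at the saddle point. N1-C4 moves from 1.43 Å in the first minimum to 1.44 Å at the saddle and to 1.43 Å in the second minimum. The potential mimics ωB97M-V with def2-TZVPD. The angle N5-N1-C4 passes from 120° through 118° at the transition state to 120°. Counting starts at the starting form, with gas-phase electronic energy. The crossing runs through a saddle point 11.9 kcal/mol above the start. The path started from one initial conformer. End minus start comes to 0.4 kcal/mol, and the two count as level. A second flat form, C7 beside C3, was left out.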